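Which groups sit on the reacting atoms in `CCC(=O)[C@H:1]([C:8]#[CH:4])[O:3][S:9]C>>CCC(=O)[CH:1]=[C:8]=[CH:4][S@:9](C)=[O:3]`? In the reactant, C1 is a stereocentre. It bears one hydrogen, the carbonyl carbon of a ketone with an ethyl group on its far side, the oxygen O3 and the alkyne carbon C8. C8 is joined by a triple bond to the terminal carbon C4, which bears one hydrogen. O3 links C1 to the sulfur S9, and S9 also bears a methyl group.

The step drawn here, read from left to right, is a [2,3]-sigmatropic rearrangement of a propargylic sulfenate to an allenyl sulfoxide.

Which bonds change between the labelled atoms? C1-O3 breaks, and O3 remains bonded to S9. C4-S9 forms, a new bond between the terminal alkyne carbon and the sulfur. C8-C1 rises to a double bond. C4-C8, a triple bond in the reactant, is drawn as a double bond in the product. O3-S9 rises to a double bond. The ketone, the ethyl group and the methyl group on sulfur are drawn alike on both sides.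

Which atoms make up the ring of the saddle point? C1, C8, C4, S9 and O3 form a ring of five atoms at the transition state, where the ketone's carbonyl group is s-cis to the forming C8-C1 double bond.

What is new in the product `CCC(=O)[CH:1]=[C:8]=[CH:4][S@:9](C)=[O:3]`? It has an allene chain running through C1, C8 and C4. C1 now bears the ketone and its hydrogen, C4 bears the sulfur and its hydrogen, and S9 is a stereocentre bearing the methyl group and O3.

Both barriers are electronic energies in the gas phase, counted from the reactant at its lowest located minimum, on geometries from B3LYP-D3(BJ)/def2-SVP. Between B3LYP-D3(BJ)/def2-SVP and B3LYP-D3(BJ)/def2-TZVP this step's barrier moves by -3.6 kcal/mol: from 17.1 kcal/mol to 13.5 kcal/mol. The class's own record, 65 steps computed alike: a median move of -5.2 kcal/mol, eight of ten from -6.0 kcal/mol to -4.3 kcal/mol: this step lies over the upper end of that span. The barrier at B3LYP-D3(BJ)/def2-SVP with the class's median added came within 0.9 kcal/mol of the barrier at B3LYP-D3(BJ)/def2-TZVP in eight of ten or more of these steps: allow for as much on a next step of the class. On this step itself 17.1 kcal/mol with the median added gives 11.9 kcal/mol, 1.6 kcal/mol from the 13.5 kcal/mol at B3LYP-D3(BJ)/def2-TZVP: outside that allowance; without the median added the miss is 3.6 kcal/mol; this step is one of the 65 steps counted.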